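`Br[c:4]1o[cH:1][cH:6][cH:5]1.C/[CH:8]=[CH:3]/C#N`

Six atoms make up the ring in which the bonds change at the saddle point: C4, C5, C6 and C1 of the furan `Br[c:4]1[cH:5][cH:6][cH:1]o1`, and C3 and C8 of the alkene `C/[CH:8]=[CH:3]/C#N`. In the furan, C4 bears the bromine and is joined through the ring oxygen to C1. In the alkene, C8 bears the methyl group and C3 the cyano group. The labelled reaction is `Br[c:4]1o[cH:1][cH:6][cH:5]1.C/[CH:8]=[CH:3]/C#N>>C[C@@H:8]1[C@:4]2(Br)O[C@@H:1]([CH:6]=[CH:5]2)[C@H:3]1C#N`.

Reading the structures forward, two new bonds appear: C4-C8 forms and C1-C3 forms. Within the furan, C4-C5 drops to a single bond and C6-C1 drops to a single bond, while C5-C6 rises to a double bond. In the alkene, C8-C3 drops to a single bond. The product `C[C@H:8]1[C@H:3](C#N)[C@@H:1]2[CH:6]=[CH:5][C@@:4]1(Br)O2` is an oxygen-bridged bicycle in which the bromine stands on the bridgehead C4, next to the methyl-bearing C8, and the cyano-bearing C3 is attached to the other bridgehead, C1. The approach at the saddle point is endo.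

The saddle point and the minima on both sides were optimised at B3LYP-D3(BJ)/def2-SVP in the gas phase; every other level enters as a single point on those geometries. How high is the barrier of this step, and what does the choice of level do to the number? Energies need a convention: barriers are counted from the separated molecules; unless something else is named they are given in electronic energy, in the gas phase, at B3LYP-D3(BJ)/def2-SVP.

The shifts are taken from the level of the geometries, the other functional with the same basis set coming before the triple-zeta one. According to the calculation, going from B3LYP-D3(BJ)/def2-SVP to PBE0-D3(BJ)/def2-SVP//B3LYP-D3(BJ)/def2-SVP, in electronic energy in the gas phase, lowers the barrier, counted from the separated molecules, by 3.3 kcal/mol. With the other basis set, going from B3LYP-D3(BJ)/def2-SVP to PBE0-D3(BJ)/def2-TZVP//B3LYP-D3(BJ)/def2-SVP, in electronic energy in the gas phase, moves the barrier, counted from the separated molecules, by 0.2 kcal/mol, which counts as about the same.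

The barriers themselves come in the same order of levels: the barrier in electronic energy above the separated molecules in the gas phase, always with the saddle point and the minima on both sides as optimised at B3LYP-D3(BJ)/def2-SVP, comes to 18.1 kcal/mol at B3LYP-D3(BJ)/def2-SVP, 14.8 kcal/mol at PBE0-D3(BJ)/def2-SVP and 17.9 kcal/mol at PBE0-D3(BJ)/def2-TZVP.

What is the energy of the bicycle relative to the two separate molecules? The level of the geometries yields a reaction energy in electronic energy between the separate, relaxed molecules of the two sides at B3LYP-D3(BJ)/def2-SVP in the gas phase that comes to -10.0 kcal/mol. The second level has a reaction energy in electronic energy between the separate, relaxed molecules of the two sides at PBE0-D3(BJ)/def2-SVP//B3LYP-D3(BJ)/def2-SVP in the gas phase that comes to -18.5 kcal/mol. The third level returns a reaction energy in electronic energy between the separate, relaxed molecules of the two sides at PBE0-D3(BJ)/def2-TZVP//B3LYP-D3(BJ)/def2-SVP in the gas phase that comes to -15.4 kcal/mol.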